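You ask: one saddle point, several numbers in your notes, so which of them is the barrier for this azide and this alkyne?

Begin with the drawing: `N#Cc1ccc([N:7]=[N+:8]=[N-:9])cc1.c1coc([C:4]#[CH:5])c1>>N#Cc1ccc(-[n:7]2[n:8][n:9][cH:5][c:4]2-c2ccco2)cc1`. N7, at one end of the azide chain, carries a benzene ring, and that ring bears a cyano group para to the azide. N8 stands in the middle of the chain and N9 is its terminal nitrogen. On the alkyne, C4 carries a furan ring, joined through the ring carbon next to oxygen, while C5 carries a hydrogen. Two bonds form, N7-C4 and N9-C5. The product holds a new five-membered ring of three nitrogens and two carbons, with the aryl group on one nitrogen and the furan ring on the neighbouring carbon. As drawn, from left to right, this step is a 1,3-dipolar cycloaddition of an azide to an alkyne.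

Two questions stand open. How high is the saddle point between these two ends, and what becomes of that height as one kind of energy replaces another?

Let us fix the ground first: here the level is ωB97M-V/def2-TZVP//B3LYP-D3(BJ)/def2-SVP in the gas phase, energies are told in electronic energy and a barrier is measured from the separated molecules, save where something else is named. Our first number is a barrier that comes to 18.3 kcal/mol in electronic energy above the separated molecules at ωB97M-V/def2-TZVP//B3LYP-D3(BJ)/def2-SVP in the gas phase. Now take the kinds of energy one at a time. The next one gives a barrier that comes to 18.8 kcal/mol in electronic energy with zero-point energy above the separated molecules at ωB97M-V/def2-TZVP//B3LYP-D3(BJ)/def2-SVP in the gas phase.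

The enthalpy of activation is the difference in enthalpy between the saddle point and the separated molecules, and it carries the vibrational and thermal terms on top of the electronic energy. For this saddle point the calculation yields a barrier that comes to 18.6 kcal/mol in enthalpy above the separated molecules at ωB97M-V/def2-TZVP//B3LYP-D3(BJ)/def2-SVP in the gas phase. At B3LYP-D3(BJ)/def2-SVP in the gas phase, enthalpy in place of electronic energy moves the barrier, counted from the separated molecules, by 0.3 kcal/mol: the two values count as about the same.

Free energy comes next, and the saddle point has a barrier that comes to 30.7 kcal/mol in free energy (harmonic, 1 atm) above the separated molecules at ωB97M-V/def2-TZVP//B3LYP-D3(BJ)/def2-SVP in the gas phase. At B3LYP-D3(BJ)/def2-SVP in the gas phase, free energy (harmonic, 1 atm) in place of electronic energy raises the barrier, counted from the separated molecules, by 12.4 kcal/mol. Now turn to the low modes, whose treatment gives a barrier that comes to 32.3 kcal/mol in free energy (low modes after Grimme, 1 atm) above the separated molecules at ωB97M-V/def2-TZVP//B3LYP-D3(BJ)/def2-SVP in the gas phase.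

The last choice is the standard state. With harmonic modes, the saddle point has a barrier that comes to 28.8 kcal/mol in free energy (harmonic, 1 M) above the separated molecules at ωB97M-V/def2-TZVP//B3LYP-D3(BJ)/def2-SVP in the gas phase. With the low-mode treatment, the same choice gives a barrier that comes to 30.4 kcal/mol in free energy (low modes after Grimme, 1 M) above the separated molecules at ωB97M-V/def2-TZVP//B3LYP-D3(BJ)/def2-SVP in the gas phase.

What lies at the other end of the path? The path ends with a reaction energy of -59.9 kcal/mol in electronic energy between the minima at the two ends of the path at B3LYP-D3(BJ)/def2-SVP in the gas phase. The step has a reaction energy of -63.1 kcal/mol in electronic energy between the minima at the two ends of the path at ωB97M-V/def2-TZVP//B3LYP-D3(BJ)/def2-SVP in the gas phase.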